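`COC(=O)[C:4](C#N)=[N+:3]=[N-:5].C[CH:9]=[CH2:6]`

Notes for later. The ring to keep in view is the one the reacting atoms make at the saddle point: five atoms, C4, N3, N5, C6 and C9, and the reaction as drawn is `COC(=O)[C:4](C#N)=[N+:3]=[N-:5].C[CH:9]=[CH2:6]>>COC(=O)[C@@:4]1(C#N)[N:3]=[N:5][CH2:6][C@@H:9]1C`.

Left side: two separate molecules. One is a diazo compound. Its carbon C4 carries a methyl ester group and a cyano group and has no hydrogen. C4 is drawn doubly bonded to N3, N3 bears the formal plus charge, and the terminal N5 bears the formal minus charge. The other is propene, a three-carbon chain: C6 is the methylene end, C9 is the inner alkene carbon that bears the methyl group, and C9-C6 is the double bond.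

Which end finds which? As drawn, the diazo carbon C4 goes to the methyl-bearing C9, and the terminal nitrogen N5 goes to the methylene end C6. So C4-C9 is a new bond and N5-C6 is a new bond: two bonds form and none breaks. C4-N3 drops to a single bond, and so does C9-C6. N3-N5 is drawn double on both sides of the arrow, and the formal charges are gone on the right.

The product is one neutral five-membered ring, running C4, N3, N5, C6, C9 and back to C4. C4 now holds the ester group, the cyano group, N3 and C9. C9 holds the methyl group, a hydrogen, C4 and C6. C6 is a methylene between N5 and C9. At the saddle point the ester carbonyl group lies s-trans to the reacting C4-N3 double bond.

Each number in a solvent rests on single points at the gas-phase geometries, in electronic energy at B3LYP-D3(BJ)/def2-SVP, and is set against the gas phase; the barrier is counted from the complex of the two partners; up to 0.5 kcal/mol counts as about the same. The calculation finds a barrier of 21.4 kcal/mol in the gas phase for this step. In the conductor-like model acetonitrile raises the barrier by 0.2 kcal/mol and toluene raises it by 0.1 kcal/mol: both count as about the same as in the gas phase. In SMD acetonitrile lowers the barrier by 0.6 kcal/mol and toluene lowers it by 0.4 kcal/mol: the second counts as about the same as in the gas phase. The two continuum models part most for acetonitrile: SMD gives a barrier 0.8 kcal/mol lower than the conductor-like model. C4 and C9 are the two stereocentres of the drawn ring. The charges are IAO charges. The labelled atoms are the diazo carbon C4, the nitrogens N3 and N5, and the propene carbons C6 and C9; at them C4-C9 and N5-C6 form, and C4-N3 and C9-C6 drop to single bonds. Signs aside, the labelled atoms bear 0.29 e less charge at the transition state than at the reactant end of the path. Take 100 steps computed alike whose labelled atoms bear over 0.10 e less charge, signs aside, at the transition state: acetonitrile in the conductor-like model lowers the barrier in 31 of them, leaves it about the same in 35 and raises it in 34; this step is among the 35 with about the same barrier; in SMD acetonitrile lowers this step's barrier.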